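`[H]/N=[C:7](/C)[O:9][CH:8](C)C(C)C`

Of the reacting atoms, C8 in `[H]/N=[C:7](/C)[O:9][CH:8](C)C(C)C>>[H]/N=[CH:7]/C.CC(C)[C:8](C)=[O:9]` bears a methyl group, an isopropyl group and the hydrogen H8, and C7 bears a methyl group and a doubly bonded nitrogen that carries a hydrogen of its own. A class here gathers steps in which the same bonds change; in this step a carbon-hydrogen bond forms, a carbon-hydrogen bond breaks, a carbon-oxygen bond breaks and a carbon-oxygen single bond becomes a double bond; its fellow members are steps that start from one molecule, from two public data sets, recomputed here. Of a structure only the changing bonds, and which of them have an atom in common, decide on membership; 9 non-hydrogen atoms is the largest member's size. The reactant is one open-chain molecule, an imidate, in which O9 bridges C7 and C8; C7 is the carbon of the imidate function, bonded to both nitrogen and oxygen, and C8 is a secondary carbon bonded to oxygen. The isopropyl group joins C8 through its methine carbon, which carries two methyl groups of its own. H8 leaves C8 and ends on C7: C8-H8 breaks and C7-H8 forms. In the same step O9-C7 breaks, and C8-O9 rises to a double bond. At the saddle point C7, O9, C8 and H8 form a ring of four atoms. One molecule becomes two. One product is an imine, in which C7 now bears the former H8 in place of O9; the other is a ketone, in which O9 is the carbonyl oxygen on C8. Both barriers are electronic energies in the gas phase, counted from the minimum at the reactant end of the path, on geometries from B3LYP-D3(BJ)/def2-SVP. The barrier of this step: 81.4 kcal/mol at M06-2X/def2-TZVP; 80.0 kcal/mol at ωB97M-V/def2-TZVP; the move, -1.4 kcal/mol. That move has a median of -2.3 kcal/mol in its class (64 steps computed alike) and runs from -2.9 kcal/mol to -1.5 kcal/mol in eight of ten: this step lies over the upper end of that span. For a next step computed alike expect the barrier at ωB97M-V/def2-TZVP within 0.8 kcal/mol of its barrier at M06-2X/def2-TZVP plus the class's median: the sum lay that near in eight of ten or more of the steps counted. With nothing added this step's barriers at M06-2X/def2-TZVP and at ωB97M-V/def2-TZVP lie 1.4 kcal/mol apart; the sum with the median, 79.1 kcal/mol, is 0.9 kcal/mol off, outside the allowance. This step belongs to the 64 steps counted.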